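`C[C:7]([CH3:1])=[C:4](C)[C:2](c1ccoc1)=[O:9]`

C1 is a methyl carbon carrying H1, and a second methyl group shares C7 with it. C7 is doubly bonded to C4, which bears a third methyl group and is joined to the carbonyl carbon C2. C2 holds the carbonyl oxygen O9 and a furan ring, a five-membered ring with one oxygen atom. The step as drawn is `C[C:7]([CH3:1])=[C:4](C)[C:2](c1ccoc1)=[O:9]>>C[C:7](=[CH2:1])/[C:4](C)=[C:2](/c1ccoc1)[OH:9]`. The step drawn here, read from left to right, is a [1,5] sigmatropic shift of hydrogen from a methyl group, cis to the carbonyl group, to the oxygen of an enone or enal, giving a dienol.

The chain C1, C7, C4, C2, O9 has five atoms, and H1 leaves one end of it for the other. The H1-C1 bond breaks and the H1-O9 bond forms. Along the chain the drawing changes every link: C1-C7 rises to a double bond, C7-C4 drops to a single bond, C4-C2 rises to a double bond and C2-O9 drops to a single bond. The product carries a methylene end at C1 and a hydroxyl group on C2. The furan ring and the two remaining methyl groups stay as drawn.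

The saddle point and the minima on both sides were optimised at B3LYP-D3(BJ)/def2-SVP in the gas phase, and every other level here is a single point on those geometries. How high is the barrier of this step, and what is its reaction energy? And how far do these numbers differ from one level to another? Energies are given in electronic energy at B3LYP-D3(BJ)/def2-SVP in the gas phase and a barrier is counted from the reactant at its lowest located minimum, unless something else is named. The step faces a barrier of 27.5 kcal/mol at B3LYP-D3(BJ)/def2-SVP in the gas phase, in electronic energy, above the reactant at its lowest located minimum. Between its two ends the calculation finds an 11.7 kcal/mol reaction energy at B3LYP-D3(BJ)/def2-SVP in the gas phase, in electronic energy, between the reactant and the product, each at its lowest located minimum.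

Two further levels are taken in turn, M06-2X/6-311+G(d,p) and then ωB97M-V/def2-TZVP. The first of these single points gives the step a barrier of 31.3 kcal/mol at M06-2X/6-311+G(d,p)//B3LYP-D3(BJ)/def2-SVP in the gas phase, in electronic energy, above the reactant at its lowest located minimum. For the two ends of the step it gives a 10.1 kcal/mol reaction energy at M06-2X/6-311+G(d,p)//B3LYP-D3(BJ)/def2-SVP in the gas phase, in electronic energy, between the reactant and the product, each at its lowest located minimum. Set against the level of the optimisation, in electronic energy in the gas phase, the change from B3LYP-D3(BJ)/def2-SVP to M06-2X/6-311+G(d,p)//B3LYP-D3(BJ)/def2-SVP raises the barrier, counted from the reactant at its lowest located minimum, by 3.8 kcal/mol.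

The second single point assigns the step a barrier of 32.0 kcal/mol at ωB97M-V/def2-TZVP//B3LYP-D3(BJ)/def2-SVP in the gas phase, in electronic energy, above the reactant at its lowest located minimum. Its figure for the two ends of the step is an 11.8 kcal/mol reaction energy at ωB97M-V/def2-TZVP//B3LYP-D3(BJ)/def2-SVP in the gas phase, in electronic energy, between the reactant and the product, each at its lowest located minimum. In electronic energy in the gas phase, the change from B3LYP-D3(BJ)/def2-SVP to ωB97M-V/def2-TZVP//B3LYP-D3(BJ)/def2-SVP raises the barrier, counted from the reactant at its lowest located minimum, by 4.5 kcal/mol.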